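`Fc1ccc([C:1]([CH:2]=[CH2:4])=[CH2:5])cc1.FC[CH:6]=[O:3]`

We start with the ring of six atoms in which the bonds change: C1, C2, C4, O3, C6 and C5. On the board we have `Fc1ccc([C:1]([CH:2]=[CH2:4])=[CH2:5])cc1.FC[CH:6]=[O:3]>>FC[C@@H:6]1[CH2:5][C:1](c2ccc(F)cc2)=[CH:2][CH2:4][O:3]1`. As drawn, from left to right, this step is a hetero-Diels-Alder reaction of a diene with a heterodienophile. The diene `[CH2:4]=[CH:2][C:1](=[CH2:5])c1ccc(F)cc1` carries the fluorophenyl group on C1, and its two ends are C4 and C5. The other molecule, `[O:3]=[CH:6]CF`, brings C6-O3, with a fluoromethyl group on C6. The new bonds C5-C6 and C4-O3 close the ring. C1-C2 rises to a double bond, while C5-C1, C2-C4 and C6-O3 each drop to a single bond. The product `FC[C@@H:6]1[CH2:5][C:1](c2ccc(F)cc2)=[CH:2][CH2:4][O:3]1` is a six-membered ring containing O3, with the fluoromethyl group on C6 and the fluorophenyl group on C1. The transition state is endo.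

How high is the barrier of this step? From where do we count it? What happens to the number when we keep the geometries and change the level? And what does a continuum solvent do to it?

Let us fix our terms. Energies are given in electronic energy at ωB97M-V/def2-TZVP//B3LYP-D3(BJ)/def2-SVP in the gas phase and a barrier is counted from the separated molecules, unless something else is named. For this saddle point, the calculation gives a barrier of 19.3 kcal/mol at ωB97M-V/def2-TZVP//B3LYP-D3(BJ)/def2-SVP in the gas phase, in electronic energy, above the separated molecules.

The separated molecules are one zero. The two molecules also form a complex, and that minimum stands at the reactant end of the path. Counted from there, the same saddle point has a barrier of 23.2 kcal/mol at ωB97M-V/def2-TZVP//B3LYP-D3(BJ)/def2-SVP in the gas phase, in electronic energy, above the complex of the two partners. How far apart do the two zeros lie at the level of the geometries? Counted from the complex of the two partners the barrier in electronic energy at B3LYP-D3(BJ)/def2-SVP in the gas phase is 6.2 kcal/mol higher than counted from the separated molecules. One caution: in a basis of this size each partner borrows the other's basis functions once the two are close, which lowers the complex and the transition state by a few kcal/mol against the separated molecules (basis-set superposition).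

Now we hold the structures and change the method. One set of structures, the saddle point and the minima on both sides as optimised at B3LYP-D3(BJ)/def2-SVP, gives a barrier in electronic energy above the separated molecules in the gas phase of 11.5 kcal/mol at B3LYP-D3(BJ)/def2-SVP, 10.7 kcal/mol at B3LYP-D3(BJ)/6-31G(d), 19.0 kcal/mol at M06-2X/def2-TZVP, 16.0 kcal/mol at ωB97X-D/def2-SVP and 19.3 kcal/mol at ωB97M-V/def2-TZVP. Let us take these one at a time. We begin by changing the basis set and keeping the functional: with B3LYP-D3(BJ)/def2-SVP as the reference, B3LYP-D3(BJ)/6-31G(d)//B3LYP-D3(BJ)/def2-SVP moves the barrier, counted from the separated molecules, by no more than 0.8 kcal/mol, in electronic energy in the gas phase: the two values count as about the same. Next we change the functional and keep the basis set: with B3LYP-D3(BJ)/def2-SVP as the reference, ωB97X-D/def2-SVP//B3LYP-D3(BJ)/def2-SVP gives a barrier, counted from the separated molecules, that is 4.5 kcal/mol higher, in electronic energy in the gas phase. Then we change both: with B3LYP-D3(BJ)/def2-SVP as the reference, M06-2X/def2-TZVP//B3LYP-D3(BJ)/def2-SVP gives a barrier, counted from the separated molecules, that is 7.5 kcal/mol higher, in electronic energy in the gas phase.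

Last come the continuum models. One solvent appears in two models: going from the gas phase to a conductor-like polarizable continuum model of toluene at B3LYP-D3(BJ)/def2-SVP, in electronic energy, moves the barrier, counted from the separated molecules, by 0.7 kcal/mol: the two values count as about the same, and going from the gas phase to the SMD (solvation model based on density) continuum model of toluene at B3LYP-D3(BJ)/def2-SVP, in electronic energy, moves the barrier, counted from the separated molecules, by 0.6 kcal/mol: the two values count as about the same. A second solvent appears in one: going from the gas phase to a conductor-like polarizable continuum model of acetonitrile at B3LYP-D3(BJ)/def2-SVP, in electronic energy, raises the barrier, counted from the separated molecules, by 1.3 kcal/mol.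

Where does the step lead? The path ends with a -24.3 kcal/mol reaction energy at ωB97M-V/def2-TZVP//B3LYP-D3(BJ)/def2-SVP in the gas phase, in electronic energy, between the minima at the two ends of the path. The same step has a -24.0 kcal/mol reaction energy at B3LYP-D3(BJ)/def2-SVP in the gas phase, in electronic energy, between the minima at the two ends of the path.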